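`CC(=O)[C:1]1=[C:9](C)[C@@H:4]2CC[C@H:8]1[C:5]2=[O:3]>>CC(=O)[C:1]1=[CH:8]CC[CH:4]=[C:9]1C.[C-:5]#[O+:3]`

`CO[C:1]1=[C:9](C)[C@H:4]2CC[C@@H:8]1[C:5]2=[O:3]>>CO[C:1]1=[CH:8]CC[CH:4]=[C:9]1C.[C-:5]#[O+:3]`

The two reactions drawn here belong to one class: read from left to right, each is a cheletropic loss of carbon monoxide from a cyclic ketone to a diene.

The single change in constitution between the two structures is the group on C1: an acetyl group in the acetyl member, a methoxy group, bound through its oxygen, in the methoxy member. Everything else is drawn alike, except that the two bicyclic skeletons are drawn as mirror images, which does not affect the barriers. Each starting material is a bridged bicyclic ketone with seven ring carbons. C4 and C8 are the bridgeheads, and three bridges link them: the carbonyl carbon C5, which carries O3; a pair of methylene groups; and the two alkene carbons C1 and C9, with a methyl group on C9. Both reactions break the same two bonds, C4-C5 and C8-C5, and this frees the carbonyl bridge. C5-O3 rises to the triple bond of carbon monoxide, one of the two products. In the ring that stays behind, C9-C1 drops to a single bond, while C4-C9 and C1-C8 each rise to a double bond. C1 is in neither broken bond; it is bonded directly to C8, an atom that loses its bond to C5. The other product is a diene in a six-membered carbon ring, with the methyl group and the changed group on neighbouring ring carbons.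

The energies in both media rest on the geometries optimised in the gas phase; the two barriers have the same kind of zero: the reactant at its lowest located minimum; a gap is called only where it is larger than 1.0 kcal/mol; the barriers are given in electronic energy, all of them at B3LYP-D3(BJ)/def2-SVP.

For the acetyl member the barrier in the gas phase is 35.8 kcal/mol, for the methoxy member it is 33.6 kcal/mol: the two lie 2.2 kcal/mol apart, and the methoxy member has the lower barrier.

The barriers in a conductor-like polarizable continuum model of toluene are 36.9 kcal/mol for the acetyl member and 34.6 kcal/mol for the methoxy member, a gap of 2.3 kcal/mol with the methoxy member as the lower.

Going from the gas phase to the conductor-like model of toluene, the barrier of the acetyl member moves by +1.1 kcal/mol, that of the methoxy member by +1.0 kcal/mol; taken as the methoxy member's barrier less the acetyl member's, the gap is -2.2 kcal/mol in the gas phase and -2.3 kcal/mol in the conductor-like model of toluene, a move of 0.1 kcal/mol.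

Across 320 counted pairs of 264 reactions in this class, 1.1 kcal/mol is the median size of a barrier's move and 0.1 kcal/mol that of a gap's; eight of ten gaps move by 0.3 kcal/mol or less; counted over the 131 pairs whose gap is called in the gas phase: the same order in the conductor-like model of toluene in 122, the other order in none, too close to call in 9; this pair is among those counted.

For a further pair of this class, the gap in the gas phase stands for the gap in the conductor-like model of toluene, give or take 0.3 kcal/mol in eight cases of ten; against a gap's 0.1 kcal/mol, a barrier's own median move is 1.1 kcal/mol: twice as much or more; these numbers leave aside how near the continuum model comes to the truth.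

Here the gap moves by 0.1 kcal/mol, which is within the allowance of 0.3 kcal/mol; the pair's order holds: the methoxy member has the lower barrier in the gas phase and in the conductor-like model of toluene.

How often such an estimate holds was counted on some computed cases of the class; for further cases it may hold less often.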